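The bonds to be made and broken stand at the named atoms of `C[N+:2](C)([O-:1])[CH2:4][CH2:6]CCl>>C[N:2](C)[OH:1].ClC[CH:6]=[CH2:4]`. The step drawn here, read from left to right, is a Cope elimination. The reactant `C[N+:2](C)([O-:1])[CH2:4][CH2:6]CCl` is an amine oxide: N2 carries a formal positive charge and O1, bonded to it, a formal negative one. Two methyl groups and the methylene carbon C4 complete the substituents on N2. C4 is bonded to C6, which holds H6, a second hydrogen and a chloromethyl group. The product side has two neutral molecules, the hydroxylamine `C[N:2](C)[OH:1]` and allyl chloride `[CH2:4]=[CH:6]CCl`. H6 passes from C6 to O1: H6-O1 is the new bond and H6-C6 is lost. C4-N2 breaks, and this separates the two products. In the hydroxylamine, O1 carries the former H6 and N2 carries two methyl groups. C6-C4 rises to a double bond, with C4 as the terminal methylene carbon of the alkene and C6 bearing the chloromethyl group. The energies are electronic, in the gas phase; only the level of the energy changes: the geometries are those of B3LYP-D3(BJ)/def2-SVP; by reaction energy is meant the difference between the separate, relaxed molecules of the two sides. At B3LYP-D3(BJ)/def2-SVP this step's reaction energy is 9.4 kcal/mol; at B3LYP-D3(BJ)/def2-TZVP it is 5.5 kcal/mol: the reaction energy shifts by -3.9 kcal/mol. Over 61 counted steps of this class, the same change of level shifts the reaction energy by -3.0 kcal/mol in the median, by -4.3 kcal/mol to -2.0 kcal/mol in eight of ten; this step, one of those counted, lies inside that span. For a further step in this class, the class's rule gives its reaction energy at B3LYP-D3(BJ)/def2-TZVP as the one at B3LYP-D3(BJ)/def2-SVP less 3.0 kcal/mol, give or take 1.3 kcal/mol, as far as that span reaches from the median; that margin is on the change of level alone. This step by the rule: 9.4 kcal/mol less 3.0 kcal/mol comes to 6.4 kcal/mol; at B3LYP-D3(BJ)/def2-TZVP the calculation gives 5.5 kcal/mol; the difference, 0.9 kcal/mol, is inside the margin.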